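The bonds that have to be made and broken can be read from `COC[C:7]1([N+:2](=[O:5])[O-:3])CCC[CH2:4]1>>COC[C:7]1=[CH:4]CCC1.[N:2](=[O:5])[OH:3]`: H4-O3, H4-C4 and C7-N2.

As drawn, from left to right, this step is a five-centre loss of nitrous acid from a nitroalkane.

What stands on the left? The reactant is a cyclopentane with a nitro group and a methoxymethyl group on one and the same ring carbon. That carbon is C7, which carries no hydrogen. It is bonded to N2 of the nitro group and to the methylene carbon of the methoxymethyl group. Its ring neighbour C4 carries H4 and one further hydrogen. As drawn, N2 has a formal positive charge, O3 a formal negative charge, and O5 is double-bonded to N2.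

What stands on the right? There are two separate molecules. One is a cyclopentene that has the methoxymethyl group on one of its two alkene carbons. The other is nitrous acid, in which O3 carries the former H4 and both N2 and O3 are formally neutral.

Which bonds are new, and which are gone? H4-O3 forms, as H4 passes from C4 to O3. H4-C4 breaks. C7-N2 breaks, and the nitrogen with its two oxygens leaves the ring. C4-C7 rises to a double bond, and C4 then carries one hydrogen.

All energies are electronic energies in the gas phase; each reaction energy is taken between the separate, relaxed molecules of the two sides; the geometries come from B3LYP-D3(BJ)/def2-SVP and stay the same at both levels. From B3LYP/def2-SVP to B3LYP-D3(BJ)/def2-SVP this step's reaction energy goes from 20.6 kcal/mol to 26.8 kcal/mol: a shift of +6.2 kcal/mol. Within the class, over 94 counted steps, the median shift is +5.4 kcal/mol, with eight of ten between +4.0 kcal/mol and +7.0 kcal/mol; this step is not among those counted; it lies inside that span. For a further step in this class, the class's rule gives that step's reaction energy at B3LYP-D3(BJ)/def2-SVP as the one at B3LYP/def2-SVP plus 5.4 kcal/mol, allowing 1.6 kcal/mol, as far as that span reaches from the median; such a margin covers the move from one level to the other and says nothing of the error left at the second. Worked on this step, 20.6 kcal/mol plus 5.4 kcal/mol makes 26.0 kcal/mol; at B3LYP-D3(BJ)/def2-SVP the calculation gives 26.8 kcal/mol, 0.8 kcal/mol away, inside the margin; taken over unchanged, the value at B3LYP/def2-SVP would lie 6.2 kcal/mol from the one at B3LYP-D3(BJ)/def2-SVP.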